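Bonds to make and break, straight from the drawing: `O=[C:6]=[CH2:3].CS[CH:5]=[C:9]=O>>CS[C@H:5]1[C:6](=O)[CH2:3][C:9]1=O`.

The step drawn here, read from left to right, is a [2+2] cycloaddition of two ketenes to a cyclobutane-1,3-dione.

New on the product side: C3-C9 and C6-C5, two bonds that form between the partners. C3-C6 drops to a single bond, and C5-C9 drops to a single bond; neither is lost, and nothing breaks outright. Left side, my reading: the parent ketene, with C3 as its methylene end and C6 as the central carbon carrying the oxygen. Its partner is a ketene too: C9 is the central carbon with its oxygen, and C5 is the end carbon, bearing one hydrogen and a methylthio group. Right side: one molecule, a ring of four carbons with two ketone groups. In it, C3 sits between the carbonyl carbons C6 and C9, with its two hydrogens. C5 also sits between those carbonyl carbons, bearing the methylthio group and the hydrogen, and it is drawn with a stereo mark only because the labels tell its two identical ring branches apart.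

The energies are electronic, in the gas phase; each reaction energy is taken between the separate, relaxed molecules of the two sides; both levels are run on one set of geometries, from B3LYP-D3(BJ)/def2-SVP.

At B3LYP-D3(BJ)/def2-SVP this step's reaction energy is -24.6 kcal/mol; at B3LYP-D3(BJ)/def2-TZVP it is -17.7 kcal/mol, a shift of +6.9 kcal/mol.

Within the class, over 52 counted steps, the same change of level shifts the reaction energy by +6.9 kcal/mol in the median, by +6.0 kcal/mol to +8.0 kcal/mol in eight of ten; this step is not among those counted; it lies inside that span.

On a further step of the class, the estimate of the reaction energy at B3LYP-D3(BJ)/def2-TZVP is the value at B3LYP-D3(BJ)/def2-SVP plus 6.9 kcal/mol, with a margin of 1.1 kcal/mol, as far as that span reaches from the median; such a margin covers the move from one level to the other and says nothing of the error left at the second.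

Worked on this step, -24.6 kcal/mol plus 6.9 kcal/mol makes -17.7 kcal/mol: the value at B3LYP-D3(BJ)/def2-TZVP, to the tenth. With the geometries unchanged, a better level, ωB97M-V/def2-TZVP, gives this step a reaction energy of -23.4 kcal/mol.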